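What does the ring in `CC1(C)C(=O)O[C@@H]1c1ccncc1` do in this step, and how high is its barrier?

Start with the reaction as drawn: `C[C:5]1(C)[C:1](=O)[O:6][C@@H:9]1c1ccncc1>>C[C:5](C)=[CH:9]c1ccncc1.O=[C:1]=[O:6]`. Take the groups atom by atom. C5 carries two methyl groups and no hydrogen, and its other two bonds go to C1 and C9. C1 is a carbonyl carbon, joined to C5, to O6 and to a doubly bonded oxygen that has no label. O6 is the ring oxygen, bonded to C1 and C9. C9 carries one hydrogen and a six-membered ring with one nitrogen, attached through the ring carbon opposite that nitrogen, and it is the one stereocentre in the drawing.

Walk around those bonds and you come back to where you began: the reactant is a lactone with a four-membered ring. Every species in the reaction is drawn neutral.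

Now compare the two sides. C1 and O6 stand in carbon dioxide on the right, and C5 and C9 stand in an alkene. Two ring bonds must therefore break. C5-C1 breaks, and C9-O6 breaks. The remaining two ring bonds stay, and each changes its character: C5-C9 rises to a double bond, and O6-C1 rises to a double bond. The carbonyl oxygen stays on C1 and becomes the second oxygen of carbon dioxide.

The substituents simply travel with their carbons. C5 keeps both methyl groups, and C9 keeps its hydrogen and the nitrogen-bearing ring. The nitrogen of that ring lies outside the lactone ring, and none of its bonds changes.

That much comes from the drawing. The height of the barrier takes a calculation.

Energies are electronic, at B3LYP-D3(BJ)/def2-SVP; the barrier is counted from the minimum at the reactant end of the path; each number in a solvent rests on single points at the gas-phase geometries and is set against the gas phase; 0.5 kcal/mol or less counts as about the same.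

For this ring cleavage the calculation finds a barrier of 39.3 kcal/mol in the gas phase.

For acetonitrile, the conductor-like model lowers the barrier by 2.8 kcal/mol; SMD lowers it by 2.6 kcal/mol.

For toluene, the conductor-like model lowers the barrier by 1.5 kcal/mol; SMD lowers it by 1.1 kcal/mol.

Of the two solvents in the conductor-like model, acetonitrile gives the lower barrier, by 1.3 kcal/mol.

Charges are IAO charges.

The labelled atoms are the lactone ring atoms as drawn, C1, O6, C9 and C5, where C5-C1 and C9-O6 break while C5-C9 and O6-C1 rise to double bonds.

The labelled atoms bear 0.25 e more charge, whatever its sign, at the transition state than at the reactant end of the path.

In every 100 steps computed alike whose labelled atoms bear over 0.10 e more charge, signs aside, at the transition state, acetonitrile in the conductor-like model lowers the barrier in 64, raises it in 16 and leaves it about the same in 20: this step belongs to the 64 with the lower barrier; in SMD acetonitrile lowers this step's barrier.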